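`Cl/[CH:9]=[CH:2]/[CH:4]=[CH2:5].O=C/[CH:3]=[CH:1]/C(F)(F)F>>O=C[C@@H:3]1[C@H:9](Cl)[CH:2]=[CH:4][CH2:5][C@H:1]1C(F)(F)F`

`Cl/[CH:9]=[CH:2]/[CH:4]=[CH2:5].O=C/[CH:3]=[CH:1]/Cl>>O=C[C@@H:3]1[C@H:9](Cl)[CH:2]=[CH:4][CH2:5][C@H:1]1Cl`

Each of the two reactions drawn here, read from left to right, is a Diels-Alder reaction.

The single change between the two structures lies on C1 of the dienophile: the trifluoromethyl member carries a trifluoromethyl group there, and the chloro member carries a chlorine atom. Everything else in the drawings is common to the two reactions. The diene is an open chain of four carbons with the double bonds C2-C9 and C5-C4; C9 bears a chlorine atom, and C5 is a methylene end. The dienophile is an unsaturated aldehyde: its double bond C1-C3 has the formyl group on C3. In both members, C5-C1 forms, C9-C3 forms, and no bond breaks. C1-C3, C5-C4 and C2-C9 each drop to a single bond, and C4-C2 rises to a double bond. The varied group thus sits directly on a reacting carbon, one that gains a new bond, and C3 is its neighbour. Each product is a cyclohexene whose six-membered ring runs through C3, C9, C2, C4, C5 and C1, with C1, C3 and C9 drawn as stereocentres.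

All barriers here are electronic energies in the gas phase; which barrier is the lower is said only for gaps over 1.0 kcal/mol; the two barriers have one kind of zero: the separated molecules; each structure is the one optimised at B3LYP-D3(BJ)/def2-SVP, whatever the level of its energy.

At M06-2X/def2-TZVP the barrier is 12.1 kcal/mol for the trifluoromethyl member and 16.5 kcal/mol for the chloro member; the gap is 4.4 kcal/mol, and the lower barrier is the trifluoromethyl member's.

The trifluoromethyl member's barrier stands at 13.3 kcal/mol and the chloro member's at 17.2 kcal/mol at ωB97M-V/def2-TZVP, a gap of 3.9 kcal/mol with the trifluoromethyl member as the lower.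

Between M06-2X/def2-TZVP and ωB97M-V/def2-TZVP the two barriers move by +1.2 kcal/mol (the trifluoromethyl member) and +0.7 kcal/mol (the chloro member); the chloro member's barrier less the trifluoromethyl member's makes a gap of +4.4 kcal/mol before the change and of +3.9 kcal/mol after, a move of 0.5 kcal/mol.

Taking the counted pairs of the class together, 3,577 pairs of 3,821 reactions, barriers move by 0.8 kcal/mol in the median, gaps by 0.2 kcal/mol, each taken without its sign; in eight of ten pairs the gap moves by 0.3 kcal/mol at most; where the gap is called at M06-2X/def2-TZVP, in 1,957 pairs, the order holds at ωB97M-V/def2-TZVP in 1,832, turns in none and is too close to call in 125; this pair is one of those counted.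

With a further pair of the class in view, the gap at ωB97M-V/def2-TZVP is usually found within 0.3 kcal/mol of the gap at M06-2X/def2-TZVP; against a gap's 0.2 kcal/mol, a barrier's own median move is 0.8 kcal/mol: twice as much or more; what is counted is how the change of level carries through a pair, not the error of either level.

With 0.5 kcal/mol, the move of this pair's gap lies beyond the 0.3 kcal/mol that eight of ten keep; the pair's order holds: the trifluoromethyl member has the lower barrier at M06-2X/def2-TZVP and at ωB97M-V/def2-TZVP.

How often such an estimate holds was counted on some computed cases of the class; for further cases it may hold less often.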